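Begin at the reactant end of the path and trust only the drawing. The step as drawn is `CC(C)C[C:5]1([C:2](=[O:6])[N-:8][Br:4])CCC1>>CC(C)C[C:5]1([N:8]=[C:2]=[O:6])CCC1.[Br-:4]`. The step drawn here, read from left to right, is a Hofmann rearrangement of an N-haloamide anion to an isocyanate and a halide ion.

The ring in the reactant is a four-membered carbon ring. C5 belongs to that ring and also carries a branched alkyl chain. C5 is bonded to C2, the carbonyl carbon, whose oxygen is O6. C2 is bonded to N8, which bears the formal negative charge and holds Br4.

Now check the right-hand side of the drawing. N8 is bonded to C5 and double-bonded to C2, and C2 is double-bonded to O6. Br4 stands alone as a bromide ion and carries the negative charge. The drawing therefore demands three changes: C5-N8 forms, C5-C2 breaks and N8-Br4 breaks. C2-N8 rises to a double bond. C5 moves from C2 to N8, and its ring and chain go with it.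

Every claim from here on needs its terms stated. The setting, unless another is named: electronic energy, B3LYP-D3(BJ)/ma-def2-SVP (with p functions on hydrogen), a conductor-like polarizable continuum model of water, with a barrier measured from the minimum at the reactant end of the path; the geometries were optimised in that medium too. Bond orders are Wiberg bond orders in the IAO basis.

What do C5-N8, C5-C2 and N8-Br4 look like at a point on the way up? 25% into the stretch of the path in which the bonds change, the electronic energy at B3LYP-D3(BJ)/ma-def2-SVP (with p functions on hydrogen) in a conductor-like polarizable continuum model of water stands at 11.8 kcal/mol above the minimum at the reactant end of the path; C5-N8 is 2.26 Å long (bond order 0.12), C5-C2 is 1.66 Å long (0.71), N8-Br4 is 2.42 Å long (0.56).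

Where, then, does the transition state lie? The transition state lies at 35% of the stretch of the path in which the bonds change. How much of the change in bond order has happened by that point? The three forming and breaking bonds have made 42% of their change in bond order at the transition state, on average: by that measure (under 40% early, over 60% late) it is central; where it lies on the way, in per cent of the stretch, is another measure.

How high does the transition state stand? The calculation gives a barrier of 13.8 kcal/mol above the minimum at the reactant end of the path, in electronic energy at B3LYP-D3(BJ)/ma-def2-SVP (with p functions on hydrogen) in a conductor-like polarizable continuum model of water. Beside it stands a barrier of 18.0 kcal/mol above the minimum at the reactant end of the path, in electronic energy at ωB97M-V/def2-TZVP//B3LYP-D3(BJ)/ma-def2-SVP (with p functions on hydrogen) in a conductor-like polarizable continuum model of water.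

The path has a single stage. Do the three bonds change together or one after the other? Along the path N8-Br4 changes before C5-N8, and along the path C5-C2 changes before C5-N8. Can that sequence be pinned to places on the path? N8-Br4 is half changed at 30% of the stretch of the path in which the bonds change, C5-C2 is half changed at 40% of that stretch, and C5-N8 is half changed at 57% of that stretch. And how do the two breaking bonds stand against C5-N8 at the transition state itself? N8-Br4 is further along than C5-N8 at the transition state, and C5-C2 is further along than C5-N8 at the transition state.

What is left of C5-C2 and N8-Br4 at a point past the transition state, and what has become of C5-N8? 98% into the stretch of the path in which the bonds change, the electronic energy at B3LYP-D3(BJ)/ma-def2-SVP (with p functions on hydrogen) in a conductor-like polarizable continuum model of water stands at 29.6 kcal/mol below the minimum at the reactant end of the path; C5-N8 is 1.52 Å long (bond order 0.86), C5-C2 is 2.19 Å long (0.05), N8-Br4 is 3.22 Å long (0.01). At 98% of that stretch the path is not yet at its end: the energy there lies 16.3 kcal/mol above the minimum at the product end of the path. The step comes with a reaction energy of -45.9 kcal/mol between the minima at the two ends of the path, in electronic energy at B3LYP-D3(BJ)/ma-def2-SVP (with p functions on hydrogen) in a conductor-like polarizable continuum model of water.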